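`C[C:2](=[O:4])[C@H:9](C1OCCO1)[SiH:7](C)C`

Si7-O4 and Si7-C9 are the two bonds to watch, and you can find both in `C[C:2](=[O:4])[C@H:9](C1OCCO1)[SiH:7](C)C>>C/[C:2]([O:4][SiH:7](C)C)=[CH:9]\C1OCCO1`.

As drawn, from left to right, this step is a 1,3-shift of a silyl group from carbon to oxygen.

What do you have on the left? A ketone: C2 carries a methyl group, is double-bonded to O4, and has C9 as its other neighbour. What sits at C9 besides C2? One hydrogen, the silyl group through Si7, and a five-membered ring of two oxygens and three carbons, attached by the carbon between the two oxygens. C9 is a stereocentre, drawn as one mirror form. And Si7? It carries one hydrogen and two methyl groups.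

What do you have on the right? A silyl enol ether. Si7-O4 is the new bond and Si7-C9 is lost, so Si7 passes from C9 to O4. C9-C2 rises to a double bond, and C2-O4 drops to a single bond. O4 now links C2 to Si7, and C9, bearing its hydrogen and the ring, is a stereocentre no longer. How is the new double bond drawn? With the methyl group and the ring on the same side.

A reaction energy is the difference between the reactant and the product, each at its lowest located minimum; the geometries come from B3LYP-D3(BJ)/def2-SVP and stay the same at both levels; the energies are electronic, in the gas phase. At B3LYP-D3(BJ)/def2-SVP this step's reaction energy is -3.8 kcal/mol; at ωB97M-V/def2-TZVP it is -5.6 kcal/mol, a shift of -1.8 kcal/mol. For this class (203 counted steps), the shift has a median of -1.8 kcal/mol, eight of ten from -2.6 kcal/mol to -0.4 kcal/mol; this step is among those counted and lies inside that span. On a further step of the class, the estimate of the reaction energy at ωB97M-V/def2-TZVP is the value at B3LYP-D3(BJ)/def2-SVP less 1.8 kcal/mol, with a margin of 1.4 kcal/mol, that span's farthest reach from its median; that margin is on the change of level alone. On this step -3.8 kcal/mol less 1.8 kcal/mol gives -5.6 kcal/mol, which is the value computed at ωB97M-V/def2-TZVP to the tenth.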